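In the reaction `[H]/N=[CH:4]\[NH:1]/[C:9](N)=[C:6](\C)N>>[H]/N=[CH:4]\[C:6](C)(N)/[C:9](N)=[N:1]/[H]`, C6-C4 forms and N1-C4 breaks. In this step a carbon-carbon bond forms, a carbon-nitrogen bond breaks, a carbon-nitrogen single bond becomes a double bond and a carbon-carbon double bond becomes a single bond; the steps of its class, steps that start from one molecule, taken from two public data sets and computed anew, all share this pattern of bonds between the same elements. For the class it counts which bonds change and which of them share an atom, nothing else in the molecule; no member has more than 10 non-hydrogen atoms. The reactant is an open-chain molecule of eight non-hydrogen atoms. One end of its backbone is an imine nitrogen that carries one hydrogen and is doubly bonded to C4. C4 bears one hydrogen and a single bond to N1. N1 carries one hydrogen and links C4 to C9. C9 bears an amino group and is doubly bonded to C6, and C6 bears an amino group and a methyl group. Three nitrogen atoms sit on the C9-C6 double bond, two at C9 and one at C6. N1 and C6 are both attached to C9, and the imine unit built on C4 passes from the one to the other. At the saddle point the reacting atoms C4, N1, C9 and C6 form a ring of four atoms. In the product, C6 is a saturated carbon with four single bonds: to the methyl group, the amino group, C4 and C9. C4 now bears its imine group, its hydrogen and C6. N1 carries its hydrogen and is doubly bonded to C9, which forms an amidine unit with the amino group at C9. One level throughout, B3LYP-D3(BJ)/def2-SVP, geometries and harmonic frequencies included; 298.15 K, an ideal gas at 1 atm; in this class one molecule passes through the saddle point; each barrier is taken from the minimum at the reactant end of the path. A free energy of activation holds more than the electronic barrier: the changes in zero-point energy and thermal enthalpy, and the entropy change times minus the temperature. A correction of -1.5 kcal/mol leads from this step's barrier of 55.6 kcal/mol in electronic energy to 54.1 kcal/mol in free energy. Counted over 194 of the class's steps, the correction has a median of -1.7 kcal/mol; the middle four fifths reach from -3.4 kcal/mol to -0.6 kcal/mol; the step told here lies inside that range. The rule to carry over: electronic barrier less 1.7 kcal/mol gives the barrier in free energy, within 1.7 kcal/mol for at least four in five counted steps. 55.6 kcal/mol less 1.7 kcal/mol leaves 53.9 kcal/mol; computed: 54.1 kcal/mol; the gap, 0.2 kcal/mol, lies inside the margin.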